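What happens between these two molecules, and what margin belongs on the computed barrier of a step of this kind?

Start with the groups on the reacting atoms, as drawn in `CCOC(=O)[N-:5]/[N+:7](C)=[N:2]/C.CC(=O)[C:3]#[CH:9]>>CCOC(=O)[N:5]1[N:7](C)[N:2](C)[C:3](C(C)=O)=[CH:9]1`. The step drawn here, read from left to right, is a 1,3-dipolar cycloaddition of an azimine to an alkyne.

One partner, `CCOC(=O)[N-:5]/[N+:7](C)=[N:2]/C`, is a chain of three nitrogen atoms. Its end atom N5 carries the formal negative charge and an ethoxycarbonyl group. The middle atom N7 carries the formal positive charge and a methyl group, and the other end atom N2 carries a methyl group of its own and is joined to N7 by a double bond. The other partner, `CC(=O)[C:3]#[CH:9]`, is a ketone whose acetyl group sits directly on the alkyne carbon C3, while the terminal alkyne carbon C9 carries a hydrogen atom.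

Two bonds form in the step. N2-C3 joins the methyl-bearing end of the nitrogen chain to the acetyl-bearing carbon, and N5-C9 joins the ethoxycarbonyl-bearing end to the terminal carbon. N2-N7 drops to a single bond. C3-C9, drawn as a triple bond in the alkyne, is drawn as a double bond in the product. That product, `CCOC(=O)[N:5]1[N:7](C)[N:2](C)[C:3](C(C)=O)=[CH:9]1`, is a five-membered ring of three consecutive nitrogen atoms and two carbon atoms, and it is drawn with no formal charges.

Barriers are heights above the separated molecules; the structures are the gas-phase ones throughout, and a solvent model is laid on them in single-point calculations; barriers are told in electronic energy, at B3LYP-D3(BJ)/def2-SVP. For this step a barrier of 3.2 kcal/mol in a conductor-like polarizable continuum model of acetonitrile stands beside one of 2.1 kcal/mol in the SMD (solvation model based on density) continuum model of acetonitrile: the change of model shifts the barrier by -1.1 kcal/mol. In the class as counted, 418 steps, the barrier shifts by a median of -1.0 kcal/mol, in eight of ten steps by -1.5 kcal/mol to -0.5 kcal/mol; this step is one of the counted; it lies within that span. If a further step of this class is in question, the class's rule gives that step's barrier in the SMD model of acetonitrile as the one in the conductor-like model of acetonitrile less 1.0 kcal/mol; the margin that goes with the estimate is 0.5 kcal/mol, the span's greatest distance from the median; that margin is on the change of model alone. This step's barrier by the rule is 3.2 kcal/mol less 1.0 kcal/mol, which is 2.2 kcal/mol; in the SMD model of acetonitrile the calculation finds 2.1 kcal/mol, and that leaves 0.1 kcal/mol, inside the margin; without the 1.0 kcal/mol of the rule the gap is 1.1 kcal/mol. On the same geometries the more reliable ωB97M-V/def2-TZVP puts this step's gas-phase barrier 7.5 kcal/mol higher than B3LYP-D3(BJ)/def2-SVP does.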